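`CS[C:8](=[S:5])[O:2][C@H:1](C(F)(F)F)[CH2:3][N+](=O)[O-]>>CS[C:8]([SH:5])=[O:2].O=[N+]([O-])/[CH:3]=[CH:1]\C(F)(F)F`

`CS[C:8](=[S:5])[O:2][C@@H:1](C(C)(C)C)[CH2:3][N+](=O)[O-]>>CS[C:8]([SH:5])=[O:2].CC(C)(C)/[CH:1]=[CH:3]\[N+](=O)[O-]`

The two reactions drawn here belong to one class: read from left to right, each is a Chugaev elimination.

The one group that changes is the one on C1: the trifluoromethyl member carries a trifluoromethyl group there, the tert-butyl member a tert-butyl group. Each reactant is a xanthate ester: C8 holds a methylthio group, the thiocarbonyl sulfur S5 and O2, and O2 links on to C1. C1 also has one hydrogen and is bonded to C3, a methylene carbon with a nitro group; H3 is one of the two hydrogens on C3. The bond changes are the same in both members: H3-S5 forms, H3-C3 breaks, C1-O2 breaks. C3-C1 rises to a double bond, O2-C8 rises to a double bond, and C8-S5 drops to a single bond. H3, S5, C8, O2, C1 and C3 are the reacting atoms, and at the transition state they form a ring of six atoms. The changed group stands directly on C1, an atom that gives up its bond to O2, and one bond away from C3, the atom that gives up H3. Each reaction gives two products. One is the same for both members: C8 with the methylthio group, O2 as a carbonyl oxygen, and a thiol group made of S5 and the former H3. The other is a nitroalkene, with the nitro group on C3 and the changed group on C1.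

The numbers compared are electronic energies at B3LYP-D3(BJ)/def2-SVP; either member's barrier starts from the reactant at its lowest located minimum; two barriers that lie 1.0 kcal/mol or less apart count as too close to call; both media use one set of geometries, optimised in the gas phase.

In the gas phase one finds a barrier of 42.2 kcal/mol for the trifluoromethyl member and of 40.5 kcal/mol for the tert-butyl member; the tert-butyl member's is the lower by 1.7 kcal/mol.

The barriers in a conductor-like polarizable continuum model of toluene are 41.3 kcal/mol for the trifluoromethyl member and 39.9 kcal/mol for the tert-butyl member; the tert-butyl member's is the lower by 1.4 kcal/mol.

Going from the gas phase to the conductor-like model of toluene, the barrier of the trifluoromethyl member moves by -0.9 kcal/mol, that of the tert-butyl member by -0.6 kcal/mol; with its sign, as the tert-butyl member's barrier less the trifluoromethyl member's, the gap reads -1.7 kcal/mol and then -1.4 kcal/mol: a move of 0.3 kcal/mol.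

Over 119 counted pairs, made of 134 reactions of this class, the same change of medium moves a barrier by 0.8 kcal/mol in the median and a pair's gap by 0.3 kcal/mol, sizes without sign; eight of ten gaps move by 0.6 kcal/mol or less; of the 86 pairs with a called gap in the gas phase the order is the same in the conductor-like model of toluene for 80, the other way round for none and too close to call for 6; this pair is one of those counted.

Turning to a further pair of the class, carry the gap over from the gas phase to the conductor-like model of toluene unchanged and allow 0.6 kcal/mol, which covers eight cases of ten; a single barrier is another matter: its median move, 0.8 kcal/mol, is at least twice the gap's, 0.3 kcal/mol; how true the continuum model is lies outside these numbers.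

Worked on this pair: a move of 0.3 kcal/mol, within the allowance of 0.6 kcal/mol; the tert-butyl member has the lower barrier in the gas phase and in the conductor-like model of toluene alike: the order holds.

How often such an estimate holds was counted on some computed cases of the class; for further cases it may hold less often.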